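Look at what sits on the reacting atoms in `c1csc([C:3]#[CH:8])c1.C[S:5][OH:4]>>C[S@@:5](/[CH:8]=[CH:3]/c1cccs1)=[O:4]`. The alkyne carbon C3 carries a thiophene ring, attached through the ring carbon next to the ring sulfur. The other alkyne carbon, C8, is the terminal one and carries a hydrogen. In the second molecule, S5 bears a methyl group and O4 bears the hydrogen H4. The step drawn here, read from left to right, is a syn addition of a sulfenic acid to an alkyne over five centres, giving the vinyl sulfoxide.

Which five centres are these? They are C3, C8, S5, O4 and H4. What stands on the left of the arrow? Two molecules: the thiophene with its alkyne group, and the sulfenic acid with its methyl group on sulfur. And on the right? One molecule, the vinyl sulfoxide, in which the thiophene ring and the sulfoxide group stand on the two ends of a carbon-carbon double bond. Which bonds are new? C3-H4 forms, and C8-S5 forms. Which bond is gone? O4-H4 breaks. C3-C8 is a triple bond on the left and a double bond on the right. The sulfur-oxygen bond is drawn single in the acid and double in the product. The drawing places S5 and the thiophene ring on opposite sides of the double bond, with S5 and H4 on the same side. It also gives S5 a defined configuration.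

Energies, geometries and harmonic frequencies alike come from B3LYP-D3(BJ)/def2-SVP, gas phase; for both reaction energies the reactant side's energy is taken off the product side's: a difference between the separate, relaxed molecules of the two sides; in this class two molecules become one; each species counts as an ideal gas at 1 atm, 298.15 K. The correction of this step is +15.0 kcal/mol: its reaction energy is -27.5 kcal/mol in electronic energy and -12.5 kcal/mol in free energy. By itself the entropy term is +12.9 kcal/mol: of two molecules' translation and rotation only one molecule's is left in the product; the rest of the correction, +2.1 kcal/mol, is zero-point energy and thermal enthalpy. Class aside, over 22,021 computed steps in which two molecules become one, none larger than 28 non-hydrogen atoms, the corrections have their median at +18.1 kcal/mol; +16.1 kcal/mol to +19.7 kcal/mol holds four in five; so a step of no known class is estimated by its electronic reaction energy plus 18.1 kcal/mol, with 2.0 kcal/mol as the margin. The margin is too narrow for some kinds of joining, though, whose correction is only about 15 kcal/mol. Set apart as this class, 289 counted steps show a median correction of +15.2 kcal/mol, with +14.0 kcal/mol to +16.5 kcal/mol for four in five; this step's own correction lies inside that range. Knowing the class sharpens the estimate: add 15.2 kcal/mol to the electronic reaction energy of a further step to reach the one in free energy, margin 1.3 kcal/mol, as far as that range reaches from the median; such a margin covers the correction alone and says nothing of how accurate either reaction energy is. This step by the coarser rule: -9.4 kcal/mol, against -12.5 kcal/mol from the calculation, a gap of 3.1 kcal/mol, outside that rule's margin of 2.0 kcal/mol. The class's rule on this step: -27.5 kcal/mol plus 15.2 kcal/mol gives -12.3 kcal/mol, 0.2 kcal/mol from the computed -12.5 kcal/mol, inside the class's margin of 1.3 kcal/mol; of the two the class's rule lands nearer.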